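What does "the barrier" mean for this silicon shift, and how high is it?

Start with the drawing, `C[SiH2:4][C:3](C)=[O:8]>>C[SiH2:4][O:8][C:3]C`. On the left, C3 carries a methyl group and a double bond to O8, and its third neighbour is Si4, which bears a methyl group and two hydrogens. O8 has no other partner. On the right, O8 stands between Si4 and C3, and C3 keeps only its methyl group beside O8.

As drawn, from left to right, this step is a 1,2-shift of silicon from carbon to oxygen in an acylsilane.

Si4-O8 forms, Si4-C3 breaks, and C3-O8 drops to a single bond.

Now think as the forecaster did, from the structures alone. The forecaster reasoned that the strong affinity of silicon for oxygen should drive the shift. It thought the new silicon-oxygen bond would be far stronger than the silicon-carbon bond given up. It pictured Si4 bridging C3 and O8 in a compact arrangement that would need little distortion. The forecaster argued that a divalent carbon would still be costly. It expected the exchange of bonds to repay only part of that cost and of the lost pi bond, so it expected a clearly uphill step. The forecaster concluded that the saddle point should lie somewhat above the product, because the bridge would force partial loss of the pi bond before the new sigma bond would be complete.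

To test that, we need a convention for the energies: what follows is electronic energy at ωB97M-V/def2-TZVP on geometries from B3LYP-D3(BJ)/def2-SVP in the gas phase wherever nothing else is named, with each barrier counted from the minimum at the reactant end of the path. On that footing, the calculation places the saddle point at a barrier of 29.5 kcal/mol in electronic energy above the minimum at the reactant end of the path at ωB97M-V/def2-TZVP//B3LYP-D3(BJ)/def2-SVP in the gas phase. The blind forecast of 32.0 kcal/mol for the barrier in electronic energy above the minimum at the reactant end of the path at ωB97M-V/def2-TZVP//B3LYP-D3(BJ)/def2-SVP in the gas phase came out 2.5 kcal/mol too high.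

One saddle point can carry several correct numbers, so let us keep the structures and change only the method. With the saddle point and the minima on both sides kept as optimised at B3LYP-D3(BJ)/def2-SVP, the barrier in electronic energy above the minimum at the reactant end of the path in the gas phase comes to 36.3 kcal/mol at B3LYP-D3(BJ)/def2-SVP, 33.8 kcal/mol at B3LYP/6-31G(d), 33.1 kcal/mol at B3LYP-D3(BJ)/def2-TZVP, 36.1 kcal/mol at ωB97X-D/def2-SVP and 29.5 kcal/mol at ωB97M-V/def2-TZVP.

Each of these can be held against the level that supplied the geometries. Going from B3LYP-D3(BJ)/def2-SVP to B3LYP-D3(BJ)/def2-TZVP//B3LYP-D3(BJ)/def2-SVP, in electronic energy in the gas phase, lowers the barrier, counted from the minimum at the reactant end of the path, by 3.2 kcal/mol. In the same way, going from B3LYP-D3(BJ)/def2-SVP to B3LYP/6-31G(d)//B3LYP-D3(BJ)/def2-SVP, in electronic energy in the gas phase, lowers the barrier, counted from the minimum at the reactant end of the path, by 2.5 kcal/mol. For the third comparison, going from B3LYP-D3(BJ)/def2-SVP to ωB97X-D/def2-SVP//B3LYP-D3(BJ)/def2-SVP, in electronic energy in the gas phase, moves the barrier, counted from the minimum at the reactant end of the path, by 0.2 kcal/mol, which counts as about the same.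

Where does the step lead? The geometries' own level reports a reaction energy in electronic energy between the minima at the two ends of the path at B3LYP-D3(BJ)/def2-SVP in the gas phase that comes to 32.5 kcal/mol. The step ends with a reaction energy in electronic energy between the minima at the two ends of the path at ωB97M-V/def2-TZVP//B3LYP-D3(BJ)/def2-SVP in the gas phase that comes to 26.3 kcal/mol. The blind forecast of 18.0 kcal/mol for the reaction energy in electronic energy between the minima at the two ends of the path at ωB97M-V/def2-TZVP//B3LYP-D3(BJ)/def2-SVP in the gas phase came out 8.3 kcal/mol too low.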